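What do the drawn structures say? In `O=[C:8]1C(O)[CH2:4]1` a three-membered ring holds the carbonyl carbon C8, the methylene carbon C4 and a carbon that bears a hydroxyl group. C8 and C4 are bonded to each other, and each is bonded to the hydroxyl-bearing carbon. In `O=[C:1]=[CH2:6]` the carbonyl carbon C1 is doubly bonded both to its oxygen and to the methylene carbon C6. The product `O=[C:1]1[CH2:6][C:8](=O)C(O)[CH2:4]1` is a five-membered ring with two carbonyl groups, and C1 and C6 stand between C4 and C8.

Which bonds have to change for that? C4-C8 breaks. C4-C1 forms, and C6-C8 forms. C6-C1 drops to a single bond. At the saddle point the reacting atoms C1, C6, C8 and C4 form a ring of four atoms. Saddle point and minima were optimised at B3LYP-D3(BJ)/def2-SVP; every other level is a single point on those geometries.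

How high is the barrier, and by how much does the number differ between these levels? A convention has to be fixed before any answer: energies are given in electronic energy at B3LYP-D3(BJ)/def2-SVP in the gas phase, unless something else is named, and a barrier is counted from the separated molecules.

What does the dispersion term do at the geometry's own level? Here, at B3LYP-D3(BJ)/def2-SVP, in electronic energy, the D3(BJ) dispersion term lowers the barrier, counted from the separated molecules, by 4.9 kcal/mol.

And what does the step to the remaining level do? In the calculation, in electronic energy in the gas phase, the change from B3LYP-D3(BJ)/def2-SVP to ωB97M-V/def2-TZVP//B3LYP-D3(BJ)/def2-SVP raises the barrier, counted from the separated molecules, by 1.1 kcal/mol.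

With the shifts told, what are the barriers themselves? For this insertion, the barrier in electronic energy above the separated molecules in the gas phase, always with the saddle point and the minima on both sides as optimised at B3LYP-D3(BJ)/def2-SVP, comes to 20.1 kcal/mol at B3LYP-D3(BJ)/def2-SVP, 25.0 kcal/mol at B3LYP/def2-SVP and 21.2 kcal/mol at ωB97M-V/def2-TZVP.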